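In `Br[C:5]#[N+:2][O-:8].CN(C)[C:1]#[N:7]>>CN(C)[c:1]1[o:8][n:2][c:5](Br)[n:7]1`, the bonds to be made are C5-N7 and O8-C1, and the bonds to be reduced from triple bonds are C5-N2 and N7-C1. As drawn, from left to right, this step is a 1,3-dipolar cycloaddition of a nitrile oxide to a nitrile. The nitrile oxide, `Br[C:5]#[N+:2][O-:8]`, contributes three reacting atoms in a row. C5 carries the bromine and is triple-bonded to N2, N2 carries the formal positive charge, and O8, singly bonded to N2, carries the formal negative charge. The two ends of this row, C5 and O8, are the atoms that take up new bonds; N2 stays between them and gains no new partner. The nitrile, `CN(C)[C:1]#[N:7]`, contributes two reacting atoms, C1 and N7, joined by a triple bond. C1 carries a dimethylamino group, attached through its nitrogen, and N7 is a terminal nitrogen with no other substituent. No reacting atom in either molecule carries a hydrogen, and the two methyl groups lie outside the reacting atoms. The labels fix how the ends are paired: the bromine-bearing C5 is joined to the terminal N7, and O8 is joined to the amino-bearing C1. The product, `CN(C)[c:1]1[n:7][c:5](Br)[n:2][o:8]1`, is a neutral five-membered ring closed by the new bonds C5-N7 and O8-C1. In a drawing with alternating bonds, C5-N2 and N7-C1 are its double bonds. C5 still bears the bromine, C1 still bears the dimethylamino group, and the formal charges on N2 and O8 are gone. Both barriers are electronic energies in the gas phase, counted from the separated molecules, on geometries from B3LYP-D3(BJ)/def2-SVP. The barrier of this step: 7.5 kcal/mol at B3LYP-D3(BJ)/def2-SVP; 10.5 kcal/mol at ωB97M-V/def2-TZVP; the move, +3.0 kcal/mol. The class's own record, 63 steps computed alike: a median move of +3.8 kcal/mol, eight of ten from +3.1 kcal/mol to +4.5 kcal/mol: this step lies under the lower end of that span. What to allow for on a next step of this class computed alike: 0.7 kcal/mol around the barrier at B3LYP-D3(BJ)/def2-SVP with the class's median added, as in eight of ten or more of these steps. For this step the sum is 11.3 kcal/mol and the barrier at ωB97M-V/def2-TZVP 10.5 kcal/mol: 0.8 kcal/mol apart, outside the allowance; taken as it is, the barrier at B3LYP-D3(BJ)/def2-SVP misses that at ωB97M-V/def2-TZVP by 3.0 kcal/mol; this step is itself among the 63 steps counted.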